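Notes to self on the fragmentation of `C[NH:7][C:8](=[O:5])[CH2:4][CH:6]=O`. Start with what the drawing shows. N7 carries a methyl group and one hydrogen and is bonded to the carbonyl carbon C8, whose oxygen is O5. C8 is bonded to the methylene C4, and C4 is bonded to the aldehyde carbon C6, which has its own oxygen and one hydrogen. So the chain runs N7, C8, C4, C6, and the two ends are unconnected in the reactant.

The whole step is `C[NH:7][C:8](=[O:5])[CH2:4][CH:6]=O>>[O:5]=[C:8]=[CH2:4].C[NH:7][CH:6]=O`. Three bonds change as drawn. N7-C6 forms. C4-C6 breaks. N7-C8 breaks. In the products C4-C8 rises to a double bond, giving `[CH2:4]=[C:8]=[O:5]`, while N7 ends up on the former aldehyde carbon in `C[NH:7][CH:6]=O`. The reacting atoms N7, C8, C4 and C6 make a ring of four atoms at the transition state. No hydrogen moves.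

What would one expect from the structures alone? The forecaster reasoned that the lone pair on N7 is shared with the carbonyl group at C8, so that N7 should attack only reluctantly. The forecaster judged C6 to be a reasonable place to attack, so it expected the new bond to nitrogen to build up ahead of the stretching of C4-C6. The forecaster pictured C6 becoming tetrahedral-like once N7-C6 was made, and it expected the two cleavages to come afterwards. The forecaster concluded that the path would show addition and then fragmentation through one transition state. Because the cleavages were expected to trail the addition, the transition state should lie toward the product side. The four-centre ring was expected to have poor orbital alignment, with no hydrogen transfer to ease it, so the barrier should be high.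

Now the path itself. Two conventions are needed for it. On energies: barriers are counted from the minimum at the reactant end of the path; unless something else is named they are given in electronic energy, in the gas phase, at B3LYP-D3(BJ)/def2-SVP. On bonding: bond orders are Wiberg bond orders in the IAO basis and charges are IAO charges.

Where do the three bonds stand at the start of the stretch, and what has already been paid there? The calculation gives that at 1% of the stretch of the path in which the bonds change the electronic energy at B3LYP-D3(BJ)/def2-SVP in the gas phase is 16.9 kcal/mol above the minimum at the reactant end of the path, with N7-C6 at 2.41 Å (bond order 0.05), C4-C6 at 1.53 Å (0.97), N7-C8 at 1.37 Å (1.17).

Next thing to look at is the middle of the stretch, with all three bonds of the ring side by side. There the calculation gives that at 50% of that stretch the energy is 56.4 kcal/mol, with N7-C6 at 1.60 Å (bond order 0.73), C4-C6 at 2.13 Å (0.37), N7-C8 at 1.58 Å (0.74).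

Where does the top lie? The calculation finds that the transition state comes at 46% of the stretch of the path in which the bonds change. On the position: the blind forecast that the transition state would be late does not hold: judged by how far the bond changes have come, the transition state is central.

Which of the two bonds at C6 goes when? According to the calculation, N7-C6 reaches half of its change at 43% of the stretch of the path in which the bonds change, and C4-C6 reaches half of its change at 43% of that stretch. For the third bond, N7-C8 reaches half of its change at 59% of that stretch. On the sequence: the blind forecast that N7-C6 would change before C4-C6 along the path does not hold: along the path C4-C6 and N7-C6 change together. On the shape of the path: the forecast that the path would run in two stages does not hold: along the path the bonds change in one stage.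

How high is the climb? The calculation gives a 56.8 kcal/mol barrier in electronic energy above the minimum at the reactant end of the path at B3LYP-D3(BJ)/def2-SVP in the gas phase. On the same geometries the calculation gives a 57.5 kcal/mol barrier in electronic energy above the minimum at the reactant end of the path at ωB97M-V/def2-TZVP//B3LYP-D3(BJ)/def2-SVP in the gas phase. On the height: the blind forecast of 50.0 kcal/mol for the barrier in electronic energy above the minimum at the reactant end of the path at B3LYP-D3(BJ)/def2-SVP in the gas phase came out 6.8 kcal/mol too low.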